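`Clc1ccccc1/[N:8]=[CH:4]/[CH:9]=[N+:3]=[N-:1]`

Look at the chain before anything else. N8 carries an aryl ring with a chlorine atom on the carbon next to the point of attachment. N8 is double-bonded to C4, C4 is joined to C9, and C9 holds the diazo group, with N3 in the middle and N1 at its end. Here is the step as drawn: `Clc1ccccc1/[N:8]=[CH:4]/[CH:9]=[N+:3]=[N-:1]>>Clc1ccccc1-[n:8]1[n:1][n:3][cH:9][cH:4]1`. The step drawn here, read from left to right, is a ring closure of an alpha-diazoimine to a 1,2,3-triazole. The right-hand side is a five-membered ring of three nitrogens and two carbons. Which bond is new? N8-N1 forms, and the aryl ring stays on N8.

What would you expect from these structures alone? The forecaster reasoned that the pi electrons of the open chain need only redistribute into the new ring. It reasoned that the chain must bend to bring N8 and N1 within bonding reach. It thought the closure would be easy and that its cost would lie in that bending. The forecaster expected a strong release of energy as well. It reasoned that a diazo group with separated charges would become part of a delocalised triazole ring.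

Now you need a number. What follows is electronic energy at ωB97M-V/def2-TZVP on geometries from B3LYP-D3(BJ)/def2-SVP in the gas phase wherever nothing else is named, with each barrier counted from the reactant at its lowest located minimum. How high is the saddle point on that count? The calculation finds a 9.4 kcal/mol barrier in electronic energy above the reactant at its lowest located minimum at ωB97M-V/def2-TZVP//B3LYP-D3(BJ)/def2-SVP in the gas phase. The blind forecast of 13.0 kcal/mol for the barrier in electronic energy above the reactant at its lowest located minimum at ωB97M-V/def2-TZVP//B3LYP-D3(BJ)/def2-SVP in the gas phase came out 3.6 kcal/mol too high.

From where else can you count? Put the zero at the minimum at the reactant end of the path, and you read a 9.4 kcal/mol barrier in electronic energy above the minimum at the reactant end of the path at ωB97M-V/def2-TZVP//B3LYP-D3(BJ)/def2-SVP in the gas phase.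

Next, hold the structures and vary the method. Keeping the structures of the saddle point and of the minima on both sides as B3LYP-D3(BJ)/def2-SVP gave them, the barrier in electronic energy above the reactant at its lowest located minimum in the gas phase is 6.7 kcal/mol at B3LYP-D3(BJ)/def2-SVP, 10.9 kcal/mol at M06-2X/6-311+G(d,p), 10.1 kcal/mol at M06-2X/6-31G(d), 11.5 kcal/mol at M06-2X/def2-TZVP and 9.4 kcal/mol at ωB97M-V/def2-TZVP. How does each method stand against the geometry's own level? Take them one at a time. Set against B3LYP-D3(BJ)/def2-SVP, M06-2X/6-31G(d)//B3LYP-D3(BJ)/def2-SVP raises the barrier, counted from the reactant at its lowest located minimum, by 3.4 kcal/mol, both in electronic energy in the gas phase. In the second case, set against B3LYP-D3(BJ)/def2-SVP, M06-2X/6-311+G(d,p)//B3LYP-D3(BJ)/def2-SVP raises the barrier, counted from the reactant at its lowest located minimum, by 4.2 kcal/mol, both in electronic energy in the gas phase. In the third case, set against B3LYP-D3(BJ)/def2-SVP, M06-2X/def2-TZVP//B3LYP-D3(BJ)/def2-SVP raises the barrier, counted from the reactant at its lowest located minimum, by 4.8 kcal/mol, both in electronic energy in the gas phase.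

What happens when you wrap the molecule in a continuum? Going from the gas phase to a conductor-like polarizable continuum model of acetonitrile at B3LYP-D3(BJ)/def2-SVP, in electronic energy, raises the barrier, counted from the reactant at its lowest located minimum, by 1.2 kcal/mol. With the second model of that solvent, going from the gas phase to the SMD (solvation model based on density) continuum model of acetonitrile at B3LYP-D3(BJ)/def2-SVP, in electronic energy, moves the barrier, counted from the reactant at its lowest located minimum, by 0.6 kcal/mol, which counts as about the same. Turn to the other solvent, and going from the gas phase to a conductor-like polarizable continuum model of toluene at B3LYP-D3(BJ)/def2-SVP, in electronic energy, moves the barrier, counted from the reactant at its lowest located minimum, by 0.7 kcal/mol, which counts as about the same. With its second model, going from the gas phase to the SMD (solvation model based on density) continuum model of toluene at B3LYP-D3(BJ)/def2-SVP, in electronic energy, moves the barrier, counted from the reactant at its lowest located minimum, by 0.1 kcal/mol, which counts as about the same.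

Where does the step lead? The path ends with a reaction energy of -21.7 kcal/mol in electronic energy between the minima at the two ends of the path at ωB97M-V/def2-TZVP//B3LYP-D3(BJ)/def2-SVP in the gas phase. The geometry's own level has a reaction energy of -17.2 kcal/mol in electronic energy between the minima at the two ends of the path at B3LYP-D3(BJ)/def2-SVP in the gas phase. The closure also shows a reaction energy of -21.7 kcal/mol in electronic energy between the separate, relaxed molecules of the two sides at ωB97M-V/def2-TZVP//B3LYP-D3(BJ)/def2-SVP in the gas phase. The blind forecast of -38.0 kcal/mol for the reaction energy in electronic energy between the separate, relaxed molecules of the two sides at ωB97M-V/def2-TZVP//B3LYP-D3(BJ)/def2-SVP in the gas phase came out 16.3 kcal/mol too low.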